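Take the drawing first, and keep it in front of you for the whole walk. `[RhH2+:6]<-1<-2(<-[P:8](C)(C)CC[P:2]2(C)C)(<-[CH2:3]=[CH:7]1C[C@@]1([C@@H](COC1=[O:1])NCc1ccccc1)CC=C)<-[OH:5]C>>[RhH+:6]<-1(<-[P:2](C)(C)CC[P:8]1(C)C)([C@H:7]([CH3:3])C[C@]1(C(=[O:1])OC[C@H]1NCc1ccccc1)CC=C)<-[OH:5]C` Start at the far end, at the phenyl ring, and follow its methylene to the nitrogen. That nitrogen sits on a lactone ring, and the carbonyl oxygen of this ring carries the label O1. The next ring carbon along the way is quaternary: it bears an allyl group and a methylene, and that methylene leads you to C7. C7 is doubly bonded to the terminal carbon C3, and this pair sits side-on on Rh6, where your walk ends. OrbMol v2 (a neural network potential) supplied energies and coordinates. What else sits on the metal? In the starting complex Rh6 holds bis(dimethylphosphino)ethane and methanol. P8 and P2 each carry two methyl groups, and the hydroxyl hydrogen of the methanol is H5; keep that label and O1 in mind. And the charge? The whole is a singly charged cation, computed without a counterion. Now read the two ends of the step against each other. The step is an insertion of an alkene into one rhodium-hydrogen bond of a cationic dihydride. Which atoms move? C3-H6 forms, and Rh6-H6 and Rh6-C3 pass into an agostic contact. This is one step of the cycle, from a complex treated as formed. In the end drawing, C3 carries three hydrogens and C7 is the one carbon drawn on Rh6.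

Now for what the drawing leaves open. Must the alkene turn before H6 can travel? The alkene starts lined up with the bond from Rh6 to H6, so no turn is in the barrier. Does H6 leave the metal altogether? The drawing leaves it out, but at the end H6 and C3 are still held by Rh6, an agostic contact. What about other arrangements around Rh6? Forms with the ligands rearranged were not computed.

Next, take the shape at the three points, and watch the travelling hydrogen first. Rh6-H6 passes from 1.57 Å through 1.60 Å at the top of the barrier to 1.81 Å. The angle Rh6-H6-C3 goes from 74° through about 90° at the top of the barrier to 98°. No length is given for C3-H6 at the transition state, where the method is less sure. In the final form C3-H6 reads 1.19 Å. Then turn to the carbons. In the starting form Rh6-C3 is 2.26 Å, at the top of the barrier 2.23 Å, in the final form 2.29 Å. Rh6-C7 runs from 2.20 Å at the top of the barrier to 2.10 Å in the final form. C7-C3 moves from 1.38 Å through 1.42 Å at the top of the barrier to 1.50 Å. Now look at the chelate. Rh6-P8 passes from 2.40 Å in the starting form to 2.36 Å at the top of the barrier and to 2.26 Å in the final form. Rh6-P2 passes from 2.25 Å in the starting form to 2.29 Å at the top of the barrier and to 2.35 Å in the final form. Finally, look across from the methanol to the lactone. The distance H5···O1 is 1.7 Å at all three points.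

Last come the energies. OrbMol v2 was fitted to ωB97M-V/def2-TZVPD, and a small network taught at this level on similar steps corrected the electronic energies. Electronic energies include no zero-point energy, while a hydrogen moves in this step. Values are gas-phase electronic energy, measured from the starting minimum. The step takes a climb of 2.0 kcal/mol to the saddle point. The barrier belongs to one initial conformer. The step ends 3.5 kcal/mol below its start. In one direction, forward or back, the barrier is near the error of the method.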